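Only one bond has to be made in `COC[C:2]#[N+:3][N-:5]/[CH:1]=[N:4]/C>>COC[c:2]1[n:4](C)[cH:1][n:5][n:3]1`: C2-N4 forms, and no bond breaks. The step drawn here, read from left to right, is a ring closure of an N-imidoyl nitrile imine to a 4H-1,2,4-triazole.

The reactant is an open chain. C2 carries the methoxymethyl group and is joined by a triple bond to N3, which bears the formal positive charge. N3 is bonded to N5, which bears the formal negative charge, and N5 is bonded to C1, a carbon with one hydrogen. C1 is joined by a double bond to N4, and N4 carries the methyl group. C2 and N4 thus stand at the two ends of the reacting chain, and joining them closes a ring. The product holds a five-membered ring of two carbons and three nitrogens, and it has no formal charges. In a drawing of that ring with localised bonds, C1-N4 drops to a single bond and N5-C1 rises to a double bond. C2-N3 is a triple bond on the reactant side alone.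

How long is C2-N4 at the saddle point? How far has its bond order come there, and where do the bonds along the chain stand? Does charge pass between C2 and N4 on the way up? How high is the barrier, and where does the step end?

Bond orders are Wiberg bond orders in the IAO basis and charges are IAO charges, at B3LYP-D3(BJ)/def2-SVP. The calculation locates a saddle point with a single imaginary frequency of 223i cm-1. There the two ends of the chain stand apart, with a C2-N4 distance of 2.44 Å at the transition state; the same pair of atoms then reaches a C2-N4 distance of 1.38 Å at the product end of the path. The forming bond carries a bond order of 0.20 for C2-N4 at the transition state, and C2-N4 stands at 12% of its change in bond order. Along the chain, the same structure has a bond order of 1.19 for N5-C1, a bond order of 2.21 for C2-N3 and a bond order of 1.73 for C1-N4. This is an early transition state. The path has a single stage.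

Now the charges at the two ends of the forming bond. The nitrogen end has N4 with a charge of -0.34 e at the reactant end of the path, then N4 with a charge of -0.33 e at the transition state. The carbon end has C2 with a charge of 0.01 e at the reactant end of the path, then C2 with a charge of 0.09 e at the transition state.

Next comes the energy of the climb. The level is ωB97M-V/def2-TZVP//B3LYP-D3(BJ)/def2-SVP in the gas phase and the energies are given in free energy (harmonic, 1 M), unless something else is named; a barrier is counted from the reactant at its lowest located minimum. The calculation gives a 3.9 kcal/mol barrier in free energy (harmonic, 1 M) above the reactant at its lowest located minimum at ωB97M-V/def2-TZVP//B3LYP-D3(BJ)/def2-SVP in the gas phase. Does a surrounding medium move this number? Going from the gas phase to the SMD (solvation model based on density) continuum model of acetonitrile at B3LYP-D3(BJ)/def2-SVP, in electronic energy, moves the barrier, counted from the reactant at its lowest located minimum, by 0.7 kcal/mol, which counts as about the same. The balance of the whole step is a -60.4 kcal/mol reaction energy in free energy (harmonic, 1 M) between the separate, relaxed molecules of the two sides at ωB97M-V/def2-TZVP//B3LYP-D3(BJ)/def2-SVP in the gas phase.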